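Two bonds have to be made in `CC[C:5]#[N+:6][S-:7].C[N:3]=[CH2:4]>>CC[C:5]1=[N:6][S:7][N:3](C)[CH2:4]1`: C5-C4 and S7-N3. No bond is drawn as broken. C5-N6 is drawn triple on the left of the arrow and double on the right, and C4-N3 drops to a single bond. The left-hand partner is the nitrile sulfide `CC[C:5]#[N+:6][S-:7]`, a chain of C5, N6 and S7, with the ethyl group on C5, a formal positive charge on N6 and a formal negative charge on S7. The right-hand partner is the imine `[CH2:4]=[N:3]C`, in which C4 is a methylene end and N3 carries the methyl group. C5 and S7 are the two ends of the chain, and C4 and N3 are the two atoms of the double bond of the imine. C5 joins C4 and S7 joins N3, so the chain and that double bond close into a ring. Read round it, the atoms run C5, N6, S7, N3, C4. The ethyl group stays on C5 and the methyl group on N3, and neither N6 nor S7 carries a formal charge there. The drawn product `CCC1=NSN(C)C1` has a five-membered ring.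

The step drawn here, read from left to right, is a 1,3-dipolar cycloaddition of a nitrile sulfide to an imine. This way round is one of two ways in which these two partners could add; calculation alone does not settle which way such partners take in an experiment.

The structures settle which atoms meet; the energies and distances along the path come from the calculation. For these, the level is B3LYP-D3(BJ)/def2-SVP in the gas phase, the energies are given in electronic energy and a barrier is counted from the complex of the two partners, unless something else is named. Likewise, the bond orders are of Wiberg's kind, in the IAO basis. The bonds to follow are C5-C4 and S7-N3, the two that the drawing adds. 3% into the stretch of the path in which the bonds change, the electronic energy at B3LYP-D3(BJ)/def2-SVP in the gas phase stands at 11.0 kcal/mol above the complex of the two partners; C5-C4 is 2.59 Å long (bond order 0.05), S7-N3 is 2.97 Å long (0.05).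

How high is the saddle point that the path has to cross? The calculation finds a barrier of 18.9 kcal/mol at B3LYP-D3(BJ)/def2-SVP in the gas phase, in electronic energy, above the complex of the two partners. Beside it stands a barrier of 22.9 kcal/mol at ωB97M-V/def2-TZVP//B3LYP-D3(BJ)/def2-SVP in the gas phase, in electronic energy, above the complex of the two partners. Where does the transition state lie? The transition state lies at 40% of the stretch of the path in which the bonds change. Is it early or late? Early or late is judged here by the bond orders: on average the two forming bonds have come 34% of their way at the transition state (early under 40%, late over 60%), which makes it early; the place on the way, in per cent of the stretch, is a second measure. The path runs in one stage.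

Then the look goes back to C5-C4 and S7-N3. 100% into the stretch of the path in which the bonds change, the electronic energy at B3LYP-D3(BJ)/def2-SVP in the gas phase stands at 14.8 kcal/mol below the complex of the two partners; C5-C4 is 1.53 Å long (bond order 0.97), S7-N3 is 1.97 Å long (0.85). The path goes on beyond the point at 100% of that stretch: the energy there is still 7.0 kcal/mol above the minimum at the product end of the path. For the step as drawn, the calculation arrives at a -21.8 kcal/mol reaction energy at B3LYP-D3(BJ)/def2-SVP in the gas phase, in electronic energy, between the minima at the two ends of the path. With the geometries unchanged, a better level, ωB97M-V/def2-TZVP, gives this step a reaction energy of -32.0 kcal/mol.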